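`C[Si](C)(C)C[CH2:7][CH2:3][O:4][CH:8]=[O:6]`

Start with what is drawn. Both substrates are formates: O4 sits on C3, C3 is joined to C7, and C7 carries H7 and the group that varies. In one member that group is (trimethylsilyl)methyl, in the other 4-cyanophenyl, and nothing else differs. The (trimethylsilyl)methyl member runs `C[Si](C)(C)C[CH2:7][CH2:3][O:4][CH:8]=[O:6]>>C[Si](C)(C)C[CH:7]=[CH2:3].[O:4]=[CH:8][OH:6]`, and the 4-cyanophenyl member runs `N#Cc1ccc([CH2:7][CH2:3][O:4][CH:8]=[O:6])cc1>>N#Cc1ccc([CH:7]=[CH2:3])cc1.[O:4]=[CH:8][OH:6]`.

Reading across the arrow, H7-O6 forms, H7-C7 breaks and C3-O4 breaks. C7-C3 rises to a double bond, O4-C8 rises to a double bond, and C8-O6 drops to a single bond. At the transition state the reacting atoms form a ring of six atoms. The group that varies sits directly on an atom that gives up a bond, and one atom away from the carbon-oxygen bond that breaks. How high is the barrier for each member? And how far has each bond come at the top once the group on C7 is swapped?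

For the energies, barriers are counted from the reactant at its lowest located minimum; unless something else is named they are given in electronic energy, in the gas phase, at ωB97M-V/def2-TZVP//B3LYP-D3(BJ)/def2-SVP. In the calculation, from the 4-cyanophenyl member to the (trimethylsilyl)methyl member the barrier in electronic energy above the reactant at its lowest located minimum at ωB97M-V/def2-TZVP//B3LYP-D3(BJ)/def2-SVP in the gas phase goes up by 3.4 kcal/mol, from 49.4 kcal/mol to 52.8 kcal/mol. For a second reading, the barrier in electronic energy above the reactant at its lowest located minimum at B3LYP-D3(BJ)/def2-SVP in the gas phase for the (trimethylsilyl)methyl member, 49.3 kcal/mol, is higher than that for the 4-cyanophenyl member, 44.8 kcal/mol.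

Now to the transition states, where by bond order is meant the Wiberg bond order in the IAO basis, by charge the IAO charge, at B3LYP-D3(BJ)/def2-SVP. Along the path, the transition state is central in both members. The bond to ask about next is H7-C7, on the very atom that carries the group. The share of its change in bond order that H7-C7 has made at the transition state of the (trimethylsilyl)methyl member, 52%, is smaller than that at the transition state of the 4-cyanophenyl member, 59%. That hydrogen has to land on O6. How far has H7-O6 come? The share of its change in bond order that H7-O6 has made at the transition state of the 4-cyanophenyl member, 53%, is larger than that at the transition state of the (trimethylsilyl)methyl member, 44%. Next door to C7, the carbon C3 holds O4. How far has C3-O4 gone? The share of its change in bond order that C3-O4 has made at the transition state of the 4-cyanophenyl member, 50%, is smaller than that at the transition state of the (trimethylsilyl)methyl member, 61%.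

The ring atoms carry charge as well. On the carbon that bears the group, the charge on C7 at the transition state of the 4-cyanophenyl member, -0.34 e, is more negative than that at the transition state of the (trimethylsilyl)methyl member, -0.30 e. On the two oxygens, the charge on O4 at the transition state of the 4-cyanophenyl member, -0.41 e, is more positive than that at the transition state of the (trimethylsilyl)methyl member, -0.46 e, and the charge on O6 at the transition state of the 4-cyanophenyl member, -0.43 e, is more positive than that at the transition state of the (trimethylsilyl)methyl member, -0.47 e. The two members are about the same in the charge on H7 and the charge on C3, all at the transition state. As for where the step ends, the reaction energy in electronic energy between the separate, relaxed molecules of the two sides at ωB97M-V/def2-TZVP//B3LYP-D3(BJ)/def2-SVP in the gas phase for the 4-cyanophenyl member, 16.1 kcal/mol, and that for the (trimethylsilyl)methyl member, 15.8 kcal/mol, are about the same.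

Does the progress of C3-O4 at the transition state go along with the barrier here?

In this pair the lower barrier in electronic energy above the reactant at its lowest located minimum at ωB97M-V/def2-TZVP//B3LYP-D3(BJ)/def2-SVP in the gas phase goes with the smaller share of its change in bond order that C3-O4 has made at the transition state.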